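Student: If a paper quotes one barrier for this cycloaddition, how far does that number depend on the level it was taken at?

Tutor: Let us begin with the two molecules as they are drawn. The diene is `Cl[C:5]1=[CH:9]C[CH:1]=[CH:7]1`, a five-membered ring in which C9, C5, C7 and C1 carry the two double bonds; the chlorine sits on C5, an inner carbon of that chain, and a methylene group links the ends C9 and C1. The partner is `O=C[CH:3]=[CH2:8]`, where the aldehyde group sits on C3 and C8 is a plain methylene end. In the product `O=C[C@@H:3]1[C@@H:9]2C[C@@H:1]([CH:7]=[C:5]2Cl)[CH2:8]1` two bonds are new: C9-C3 forms and C1-C8 forms. Within the diene, C9-C5 drops to a single bond, C7-C1 drops to a single bond, and C5-C7 rises to a double bond. In the alkene, C3-C8 drops to a single bond. At the saddle point the reacting atoms form a ring of six atoms, in the exo arrangement, with the enal s-cis.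

The saddle point and the minima on both sides were optimised at B3LYP-D3(BJ)/def2-SVP, and every other level is a single point on those geometries. Before any energy, the convention: what follows is electronic energy at B3LYP-D3(BJ)/def2-SVP in the gas phase wherever nothing else is named, with each barrier counted from the separated molecules.

What does each change of level do to the barrier? Start with the same basis set and go through the names one at a time. For the version that lacks the D3 term, in electronic energy in the gas phase, the change from B3LYP-D3(BJ)/def2-SVP to B3LYP/def2-SVP//B3LYP-D3(BJ)/def2-SVP raises the barrier, counted from the separated molecules, by 9.2 kcal/mol. Next on the same basis set, in electronic energy in the gas phase, the change from B3LYP-D3(BJ)/def2-SVP to PBE0-D3(BJ)/def2-SVP//B3LYP-D3(BJ)/def2-SVP lowers the barrier, counted from the separated molecules, by 2.6 kcal/mol. Now keep the starting name and exchange the basis set: in electronic energy in the gas phase, the change from B3LYP-D3(BJ)/def2-SVP to B3LYP-D3(BJ)/def2-TZVP//B3LYP-D3(BJ)/def2-SVP raises the barrier, counted from the separated molecules, by 4.4 kcal/mol. Two levels remain. For one of them, in electronic energy in the gas phase, the change from B3LYP-D3(BJ)/def2-SVP to M06-2X/6-311+G(d,p)//B3LYP-D3(BJ)/def2-SVP raises the barrier, counted from the separated molecules, by 4.1 kcal/mol. For the other, in electronic energy in the gas phase, the change from B3LYP-D3(BJ)/def2-SVP to ωB97X-D/def2-TZVP//B3LYP-D3(BJ)/def2-SVP raises the barrier, counted from the separated molecules, by 8.3 kcal/mol.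

How high, then, are the barriers themselves? The starting point is a barrier of 6.4 kcal/mol in electronic energy above the separated molecules at B3LYP-D3(BJ)/def2-SVP in the gas phase. In the order used above, the calculation gives a barrier of 15.6 kcal/mol in electronic energy above the separated molecules at B3LYP/def2-SVP//B3LYP-D3(BJ)/def2-SVP in the gas phase. Then comes a barrier of 3.8 kcal/mol in electronic energy above the separated molecules at PBE0-D3(BJ)/def2-SVP//B3LYP-D3(BJ)/def2-SVP in the gas phase. With the other basis set the result is a barrier of 10.8 kcal/mol in electronic energy above the separated molecules at B3LYP-D3(BJ)/def2-TZVP//B3LYP-D3(BJ)/def2-SVP in the gas phase. The fifth entry is a barrier of 10.4 kcal/mol in electronic energy above the separated molecules at M06-2X/6-311+G(d,p)//B3LYP-D3(BJ)/def2-SVP in the gas phase. The series closes with a barrier of 14.6 kcal/mol in electronic energy above the separated molecules at ωB97X-D/def2-TZVP//B3LYP-D3(BJ)/def2-SVP in the gas phase.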